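In `COC(=O)C[NH2+:1][BH3-:4].C/[CH:8]=[N:7]/C>>COC(=O)C[NH:1][BH2:4].C[CH2:8][NH:7]C`, the bonds to be made are H1-N7 and H4-C8, and the bonds to be broken are H1-N1 and B4-H4.

The step drawn here, read from left to right, is a transfer of two hydrogens from an amine borane to an imine.

What does the amine borane bring to the step? In `[BH3-:4][NH2+:1]CC(=O)OC`, N1 has a formal positive charge and B4 a formal negative charge. N1 carries two hydrogens, H1 among them, and a methylene group attached to a methyl ester. B4 carries three hydrogens, H4 among them.

What does the imine bring? In `C/[CH:8]=[N:7]/C`, C8 carries a methyl group and one hydrogen, N7 carries a methyl group, and the two atoms share a double bond.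

What happens to that double bond? C8-N7 drops to a single bond.

What is new in the products? In `C[CH2:8][NH:7]C`, C8 now bears the former H4 and N7 now bears the former H1. In `[BH2:4][NH:1]CC(=O)OC`, N1 is left with one hydrogen and B4 with two, and neither atom has a formal charge.

Both barriers are electronic energies in the gas phase, counted from the separated molecules, on geometries from B3LYP-D3(BJ)/def2-SVP.

13.6 kcal/mol at B3LYP/def2-SVP, 6.3 kcal/mol at B3LYP-D3(BJ)/def2-SVP: this step's barrier moves by -7.3 kcal/mol between the two.

Computed alike, 122 steps of its class show a median move of -7.3 kcal/mol; eight of ten are found in the span from -8.3 kcal/mol to -5.9 kcal/mol: this step lies inside that span.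

Take what B3LYP/def2-SVP gives for the barrier of a next step computed alike, add the class's median, and the result estimates the B3LYP-D3(BJ)/def2-SVP barrier within an allowance of 1.4 kcal/mol: in the class itself that held for eight of ten or more of the steps.

Taken as it is, this step's barrier at B3LYP/def2-SVP misses the one at B3LYP-D3(BJ)/def2-SVP by 7.3 kcal/mol; counting the median in, the sum is 6.3 kcal/mol, the distance 0.0 kcal/mol: within the allowance.

This step belongs to the 122 steps counted. On the same geometries the more reliable ωB97M-V/def2-TZVP gives this step a barrier of 14.3 kcal/mol.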